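`CC(C)/[CH:9]=[S+:5]/[O-:1].C[C:2](C)=[CH:6]C(F)F`

What does this step do to its atoms, and how high is its barrier?

Five reacting atoms make up the ring at the saddle point, C9, S5, O1, C6 and C2, and the reaction that brings them into it is drawn as `CC(C)/[CH:9]=[S+:5]/[O-:1].C[C:2](C)=[CH:6]C(F)F>>CC(C)[C@H:9]1[S:5][O:1][C@H:6](C(F)F)[C:2]1(C)C`. That saddle point is the exo one. Let us read the structures in turn, taking our time over each.

The first reactant is `CC(C)/[CH:9]=[S+:5]/[O-:1]`. Its C9 carries an isopropyl group and one hydrogen and is double-bonded to S5. S5 bears a formal plus charge and a single bond to O1, and O1 bears a formal minus charge. So C9, S5 and O1 make a chain of three atoms, with C9 and O1 at its two ends.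

The second reactant is `C[C:2](C)=[CH:6]C(F)F`. Here C2 carries two methyl groups, C6 carries the difluoromethyl group and one hydrogen, and a double bond joins the two carbons. That gives a pair of atoms to span the two ends of the chain.

Now look at the product, `CC(C)[C@H:9]1[S:5][O:1][C@H:6](C(F)F)[C:2]1(C)C`. Walk round its ring and you pass C9, S5, O1, C6 and C2, then come back to C9: five atoms, with no double bond and no formal charge left. Two bonds form to make that ring. C9-C2 is the new bond between the carbon with the isopropyl group and the carbon with the two methyl groups. O1-C6 is the new bond between the oxygen and the carbon with the difluoromethyl group. C9-S5 drops to a single bond, and C2-C6 drops to a single bond. S5 and O1 stay joined in the drawing. The product is also drawn with defined stereocentres at C9 and C6, and each substituent stays on the carbon that carried it.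

How high, then, is the climb to that saddle point?

Energies are electronic, at B3LYP-D3(BJ)/def2-SVP; the barrier is counted from the complex of the two partners; each number in a solvent rests on single points at the gas-phase geometries and is set against the gas phase; 0.5 kcal/mol or less counts as about the same. The calculation gives this step a barrier of 18.2 kcal/mol in the gas phase. The conductor-like model raises the barrier by 1.5 kcal/mol in acetonitrile and raises it by 0.8 kcal/mol in toluene. SMD raises the barrier by 1.1 kcal/mol in acetonitrile and raises it by 0.7 kcal/mol in toluene. For each solvent the two continuum models, the conductor-like one and SMD, give barriers within 0.5 kcal/mol of each other. Charges are IAO charges. The labelled atoms are C9, S5 and O1 of the three-atom chain and C2 and C6 of the double bond; C9-C2 and O1-C6 form, C9-S5 drops to a single bond and C2-C6 drops to a single bond. At the transition state the labelled atoms bear 0.60 e less charge, signs aside, than at the reactant end of the path. Take 100 steps computed alike whose labelled atoms bear over 0.10 e less charge, signs aside, at the transition state: acetonitrile in the conductor-like model lowers the barrier in 30 of them, leaves it about the same in 35 and raises it in 35; this step is among the 35 with the higher barrier; in SMD acetonitrile raises this step's barrier. Oxidised sulfur needs a larger basis than def2-SVP. This step's gas-phase barrier is better taken from ωB97M-V/def2-TZVP, which on the same geometries gives 26.9 kcal/mol.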